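A: Both sides of this step share every bond, every ring and every stereocentre, and one drawing serves for start and finish alike: `[C@@H]12[C@H]3CCCN3c3ccc(OC)cc3[C@@H:4]1[N:6]([CH2:1]C2)[C:2](=[O:3])[CH:5]1CCC1`

B: Read the moving part off it for me.

A: It is C2-N6, joining the carbonyl carbon to a ring nitrogen. The step is a turn about the bond from carbon to nitrogen in a tertiary amide. N6 sits in a five-membered ring between C1, a methylene, and C4, a benzylic carbon at a ring fusion. C2 carries O3 and C5, a carbon of the cyclobutane ring. The methoxy group, the benzene ring and the second nitrogen, bonded to that benzene ring, all sit away from the moving bond.

B: Where do the numbers come from?

A: Both geometries and energies come from a neural network potential, OrbMol v2.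

B: The forecaster took N6 as a fairly planar, well-conjugated nitrogen and looked for a solid amide barrier. It judged C4 far more crowded than C1 and C5 far bulkier than O3, and it took the start's pairing of C4 with O3 as the sensible one. It reasoned that the end forced C4 and its aryl-bearing framework against C5, yet ring puckering, an inward turn of the cyclobutyl hydrogen and the start's repulsion between oxygen and the aromatic system left the end only modestly higher. It thought the gas phase, with nothing around the molecule to steady the polar amide, pulled the barrier down, and that relief of strain between C4 and the acyl group on twisting pulled it further, while the five-membered ring kept it from falling much. At the saddle point it pictured conjugation lost, the nitrogen pyramidalising and C2-N6 stretching.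

A: Now the calculation. The side of O3 is held by C4 at the outset and by C1 at the finish. At the outset the torsion O3-C2-N6-C1 is about 150°, at the top 72°, at the finish about 5°. The dihedral angle O3-C2-N6-C4 reads -53° at the top, against about 10° at the outset and about 180° at the finish.

B: What shape does N6 take on the way?

A: At the top both groups on N6 lean toward O3, one on each face of the carbonyl plane. At the outset the angle sum at N6 is 351°, at the top about 335°, at the finish 360°.

B: And the moving bond itself?

A: C2-N6 reads 1.44 Å at the top, against 1.37 Å at the outset and 1.36 Å at the finish. On the axis at the saddle point the forecaster said 1.45 Å, which is 0.01 Å too long.

B: Does C5 stay still meanwhile?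

A: The group joined through C2-C5 turns as well. C2-C5 is 1.52 Å at the outset, 1.50 Å at the top and 1.51 Å at the finish. At the top C2-O3 comes to 1.21 Å; it is 1.22 Å at the outset and 1.22 Å at the finish.

B: Now the energies.

A: Gas-phase electronic energy is meant, measured from the first minimum. The path passes over a saddle point 10.4 kcal/mol above the start. One initial conformer stands behind the barrier. The forecast of 15.5 kcal/mol for the barrier lay 5.1 kcal/mol too high.

B: What stands behind those energies?

A: The potential approximates ωB97M-V/def2-TZVPD. The finish faces a return barrier of 15.5 kcal/mol. Only one of the two ways over the top was followed. Counted from the start, the final form is 5.1 kcal/mol lower. On end minus start the forecaster named 1.5 kcal/mol, which is 6.6 kcal/mol too high.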